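What does this step cost you in energy? Here is the reaction as drawn: `c1cc([C@H](c2c(ccc(c2)Cl)-n2c(nnc2C)C[N:8](C)C)N)c(Cl)cc1.c1c(ccc(c1)F)[CH2:3][Br:2]>>c1(ccccc1Cl)[C@@H](N)c1c(ccc(c1)Cl)-n1c(C)nnc1C[N+:8](C)([CH2:3]c1ccc(cc1)F)C.[Br-:2]`.

Begin with the substrate. N8 is a neutral tertiary amine nitrogen: it carries two methyl groups and a methylene group, and that methylene joins it to a five-membered ring with three nitrogens in it. Now the fluorobenzyl bromide. C3 is a methylene carbon, bonded to Br2 and to a benzene ring with fluorine para to it. What has to change? N8-C3 forms and C3-Br2 breaks. On the right, N8 carries four carbons and a formal positive charge, and Br2 stands alone as bromide. What happens here is a halide displacement at carbon by a tertiary amine.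

Now look at the saddle point. How are N8, C3 and Br2 arranged there? For comparison, the reactant side has a C3-Br2 separation of 1.96 Å at the path's start. The saddle point has 1.99 Å for N8-C3 and 2.56 Å for C3-Br2 at the saddle point, with N8-C3-Br2 at 163° in the transition state.

Charges and Wiberg bond orders come from GFN2-xTB. How much bonding do you find between these atoms at the transition state? The calculation shows an N8-C3 bond order of 0.35 at the saddle point beside a C3-Br2 bond order of 0.45.

Which partner supplies the electrons? The substrate has given up charge at the saddle point, and the fluorobenzyl bromide has taken up charge at the saddle point.

Return now to the opening question. For the energy, energies are gas-phase electronic energy, measured from the complex of both partners, if nothing else is said. The source of both geometries and energies is the neural network potential OrbMol v2. So what does this step cost you? The calculation puts it at a barrier of 25.1 kcal/mol. The path started from a single starting conformer. The potential approximates ωB97M-V in def2-TZVPD.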